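What sits on the reacting atoms? The reaction as drawn is `Fc1cccc([N:1]=[N+:8]=[N-:5])c1.CC(=O)N[C:2](C)=[CH2:4]>>CC(=O)N[C@:2]1(C)[N:5]=[N:8][N:1](c2cccc(F)c2)[CH2:4]1`. N1 carries the aryl ring with its meta fluorine, N5 is the terminal nitrogen of the azide, and N8 stands between them. C2 bears an acetamido group and a methyl group, while C4 is a methylene end. As drawn, from left to right, this step is a 1,3-dipolar cycloaddition of an azide to an alkene. Two bonds must form, N1-C4 and N5-C2, and C4-C2 and N1-N8 each drop to a single bond. The product ring holds five atoms: C2, C4, N1, N8 and N5.

What might these groups do to the barrier? The forecaster reasoned that the acetamido nitrogen would make C4 the nucleophilic end of the double bond. It reasoned, mistakenly, that the aryl group would make N1 the electrophilic end of the azide, when in fact N1 is the nucleophilic end and the terminal N5 the electrophilic one. On that mistaken premise, such a pairing should ease the barrier relative to an unactivated alkene. The forecaster still expected a real cost because the azide would have to bend and the nitrogen on C2 would give up some conjugation. The forecaster argued that trading two pi bonds for two sigma bonds would make the step clearly downhill. It expected the lost conjugation and the new ring to take back a little.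

How high is the climb, and counted from where? The setting, unless another is named: electronic energy, ωB97M-V/def2-TZVP//B3LYP-D3(BJ)/def2-SVP, the gas phase, with a barrier measured from the complex of the two partners. The calculation finds a barrier that comes to 27.3 kcal/mol in electronic energy above the complex of the two partners at ωB97M-V/def2-TZVP//B3LYP-D3(BJ)/def2-SVP in the gas phase. On that height, the blind forecast of 21.0 kcal/mol for the barrier in electronic energy above the complex of the two partners at ωB97M-V/def2-TZVP//B3LYP-D3(BJ)/def2-SVP in the gas phase turned out 6.3 kcal/mol too low.

Is that the barrier, or one kind of it? Zero-point energy is the first thing to test. Going from electronic energy to electronic energy with zero-point energy at B3LYP-D3(BJ)/def2-SVP in the gas phase moves the barrier, counted from the complex of the two partners, by 0.0 kcal/mol: the two values count as about the same. Enthalpy comes next, with a barrier that comes to 26.2 kcal/mol in enthalpy above the complex of the two partners at ωB97M-V/def2-TZVP//B3LYP-D3(BJ)/def2-SVP in the gas phase. A sceptic then asks for free energy, where the calculation holds a barrier that comes to 29.8 kcal/mol in free energy (harmonic, 1 atm) above the complex of the two partners at ωB97M-V/def2-TZVP//B3LYP-D3(BJ)/def2-SVP in the gas phase. Going from electronic energy to free energy (harmonic, 1 atm) at B3LYP-D3(BJ)/def2-SVP in the gas phase raises the barrier, counted from the complex of the two partners, by 2.5 kcal/mol.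

How much depends on the low modes? Treated after Grimme, they give a barrier that comes to 28.9 kcal/mol in free energy (low modes after Grimme, 1 atm) above the complex of the two partners at ωB97M-V/def2-TZVP//B3LYP-D3(BJ)/def2-SVP in the gas phase. Going from electronic energy to free energy (low modes after Grimme, 1 atm) at B3LYP-D3(BJ)/def2-SVP in the gas phase raises the barrier, counted from the complex of the two partners, by 1.6 kcal/mol.

The standard state of a free energy of dissolved molecules is the agreed concentration at which each species is counted. On that footing the calculation reaches a barrier that comes to 29.8 kcal/mol in free energy (harmonic, 1 M) above the complex of the two partners at ωB97M-V/def2-TZVP//B3LYP-D3(BJ)/def2-SVP in the gas phase. The Grimme treatment on that footing brings a barrier that comes to 28.9 kcal/mol in free energy (low modes after Grimme, 1 M) above the complex of the two partners at ωB97M-V/def2-TZVP//B3LYP-D3(BJ)/def2-SVP in the gas phase.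

Where does the step lead? The path closes with a -25.2 kcal/mol reaction energy in electronic energy between the minima at the two ends of the path at ωB97M-V/def2-TZVP//B3LYP-D3(BJ)/def2-SVP in the gas phase. The blind forecast of -30.0 kcal/mol for the reaction energy in electronic energy between the minima at the two ends of the path at ωB97M-V/def2-TZVP//B3LYP-D3(BJ)/def2-SVP in the gas phase turned out 4.8 kcal/mol too low. The calculation also holds a -18.5 kcal/mol reaction energy in electronic energy between the minima at the two ends of the path at B3LYP-D3(BJ)/def2-SVP in the gas phase.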